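`C[c:2]1[n:4][nH][c:3](O)[cH:8]1`

Which bonds have to be made and broken among C3, N4, C2 and C8 in `C[c:2]1[n:4][nH][c:3](O)[cH:8]1>>C[C:2]1=[CH:8][C:3]2(O)N[N:4]12`? A carbon-nitrogen bond forms, an aromatic carbon-carbon bond becomes a double bond, an aromatic carbon-carbon bond becomes a single bond, two aromatic carbon-nitrogen bonds become single bonds and an aromatic nitrogen-nitrogen bond becomes a single bond: this pattern the step shares with the other members of its class, steps that start from one molecule, all from two public data sets, all recomputed alike. In the steps of one class the same bonds change and the same ones share an atom; the members have at most 10 non-hydrogen atoms.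

What is the reactant? It is a pyrazole, a five-membered aromatic ring of three carbons and two adjacent nitrogens. Walk round it with me. C2 carries a methyl group and stands between N4 and C8. N4 has no hydrogen and is bonded to the second ring nitrogen, which does bear one. That nitrogen is bonded to C3, which carries a hydroxyl group and is bonded to C8, and C8 bears a hydrogen. How many bonds form? One: C3-N4 forms, joining the two atoms on either side of the hydrogen-bearing nitrogen, and none breaks. Now look at the carbons. C3-C8 drops to a single bond, C2-C8 rises to a double bond, and C2-N4 drops to a single bond. What is new in the product? You now have two fused rings sharing the C3-N4 bond: a three-membered ring of C3, N4 and the hydrogen-bearing nitrogen, and a four-membered ring of C2, C8, C3 and N4. C3 now bears the hydroxyl group and both nitrogens.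

Electronic energies in the gas phase, barriers from the minimum at the reactant end of the path; both levels on geometries from B3LYP-D3(BJ)/def2-SVP. -5.4 kcal/mol: by so much this step's barrier moves from B3LYP-D3(BJ)/def2-SVP, 93.6 kcal/mol, to ωB97M-V/def2-TZVP, 88.2 kcal/mol. Eight of ten of the 55 steps of its class computed alike show a move between -5.6 kcal/mol and -4.1 kcal/mol, with a median of -5.1 kcal/mol: this step lies inside that span. Take the barrier at B3LYP-D3(BJ)/def2-SVP of a next step computed alike and add the median of its class; the barrier at ωB97M-V/def2-TZVP should lie within 1.0 kcal/mol of that: the sum lay that near in eight of ten or more of the steps counted. Left as it stands, this step's 93.6 kcal/mol at B3LYP-D3(BJ)/def2-SVP lies 5.4 kcal/mol from its barrier at ωB97M-V/def2-TZVP; the class's median added gives a sum of 88.5 kcal/mol, 0.3 kcal/mol away: within the allowance. This step belongs to the 55 steps counted.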